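Student: What does this silicon compound do in this step, and what barrier belongs to it?

Tutor: Let us go slowly, and take the groups around the reacting atoms as they are drawn in the reaction: `C[Si:4](C)(C)[CH2:1][C:3](c1ccc(Cl)cc1)=[O:7]>>C[Si:4](C)(C)[O:7][C:3](c1ccc(Cl)cc1)=[CH2:1]`. The step drawn here, read from left to right, is a 1,3-shift of a silyl group from carbon to oxygen. Now the reactant, `C[Si:4](C)(C)[CH2:1][C:3](=[O:7])c1ccc(Cl)cc1`, one reacting atom at a time. It is a ketone. C3 is its carbonyl carbon: it holds a double bond to O7, and it has two further neighbours, C1 on one side and a benzene ring on the other. That ring carries a chlorine atom para to the ring carbon attached to C3. O7 is bonded to C3 and to nothing else. C1 is a methylene carbon with two hydrogens, and it stands between C3 and the silicon atom Si4. Si4 has four carbon neighbours: C1 and three methyl groups. Silicon and oxygen share no bond on this side of the arrow.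

Now compare the two sides of the arrow. Si4-C1 breaks, and Si4-O7 forms. C1-C3 rises to a double bond, and C3-O7 drops to a single bond. The three methyl groups stay on silicon and the chlorinated ring stays on C3, and none of their bonds changes as drawn. The product, `[CH2:1]=[C:3]([O:7][Si:4](C)(C)C)c1ccc(Cl)cc1`, is a silyl enol ether: C1 is now a methylene end, O7 now bears the trimethylsilyl group, and C3 bears O7, the ring and its new double bond.

Gas phase, electronic energies, barriers from the reactant at its lowest located minimum; the geometries come from B3LYP-D3(BJ)/def2-SVP. From B3LYP-D3(BJ)/def2-SVP to B3LYP-D3(BJ)/def2-TZVP this step's barrier goes from 33.7 kcal/mol to 32.1 kcal/mol: by -1.6 kcal/mol. Of its class 83 steps are computed alike: for them that move has a median of -1.6 kcal/mol, and eight of ten lie between -2.1 kcal/mol and -1.2 kcal/mol: this step lies inside that span. The barrier at B3LYP-D3(BJ)/def2-SVP with the class's median added came within 0.5 kcal/mol of the barrier at B3LYP-D3(BJ)/def2-TZVP in eight of ten or more of these steps: allow for as much on a next step of the class. For this step too the sum came within the allowance: 32.1 kcal/mol, 0.0 kcal/mol from its barrier at B3LYP-D3(BJ)/def2-TZVP; taken as it is, the barrier at B3LYP-D3(BJ)/def2-SVP misses that at B3LYP-D3(BJ)/def2-TZVP by 1.6 kcal/mol; this step is one of the 83 steps counted.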